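The forecaster thought first of a dipole meeting an alkyne. It reasoned that the diazo carbon of the dipole would be its nucleophilic end. It argued that the two cyano groups should leave the alkyne short of electrons, so that donation from the filled orbital of the dipole into the empty orbital of the alkyne would carry the reaction. The forecaster concluded that the barrier counted from the complex should be low, since the orbital match was thought to be excellent.

What would the two new bonds look like at the saddle point? The forecaster reasoned that the two alkyne carbons would be equivalent before the encounter, and that the carbon end of the dipole should therefore set the pace. It expected the carbon-carbon contact to be the closer one, and it expected the nitrogen-carbon contact to be somewhat longer. The forecaster assumed that a reaction releasing so much energy would reach its saddle point while the molecules were still well apart, so it expected an early transition state.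

Which molecule is which? In what follows, partner A is `CC[CH:7]=[N+:2]=[N-:5]`, which bears N2, N5 and C7, and partner B is `N#C[C:6]#[C:4]C#N`, which bears C4 and C6. As drawn, C7-C6 forms and N5-C4 forms, and the product holds a ring of five atoms: C7, N2, N5, C4 and C6. The ethyl group stays on C7, and each of C4 and C6 keeps its cyano group.

How close have the reacting atoms come at the saddle point? The optimised structure has C7-C6 measuring 2.22 Å at the transition state. On this carbon-carbon distance, the forecast of 2.25 Å for C7-C6 is 0.03 Å longer than the calculated value and counts as a hit.

And the other contact? The same geometry shows N5-C4 measuring 2.42 Å. The forecast of 2.65 Å for N5-C4 is 0.23 Å longer than the calculated value.

How far have the bonds changed by then? A word on terms comes in here: by bond order is meant the Wiberg bond order in the IAO basis, by charge the IAO charge, at B3LYP-D3(BJ)/def2-SVP. In the calculation, C7-C6 stands at 29% of its change in bond order at the transition state, and N5-C4 stands at 17% of its change in bond order. For the pair, on average the two forming bonds stand at 23% of their change in bond order. As to where the saddle point lies on the path, the blind forecast that the transition state would be early holds: this is an early transition state.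

How high is the climb? The convention for energies has to be fixed at this point: unless something else is named, an energy here is a free energy (low modes after Grimme, 1 M) at ωB97M-V/def2-TZVP on geometries from B3LYP-D3(BJ)/def2-SVP in the gas phase, and a barrier is counted from the complex of the two partners. The computed path has a barrier in free energy (low modes after Grimme, 1 M) above the complex of the two partners at ωB97M-V/def2-TZVP//B3LYP-D3(BJ)/def2-SVP in the gas phase that comes to 9.0 kcal/mol. Concerning this height, the blind forecast of 12.0 kcal/mol for the barrier in free energy (low modes after Grimme, 1 M) above the complex of the two partners at ωB97M-V/def2-TZVP//B3LYP-D3(BJ)/def2-SVP in the gas phase lies 3.0 kcal/mol over the calculated value.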